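Two groups stand out in `CO/[CH:2]=[CH:6]/[CH2:4][SiH3:8]>>CO[C@H:2]([CH:6]=[CH2:4])[SiH3:8]`: a methoxy group at one end of a three-carbon chain and a silyl group at the other. As drawn, from left to right, this step is a 1,3-silyl shift of an allylsilane. The left side, `CO/[CH:2]=[CH:6]/[CH2:4][SiH3:8]`, has the methoxy oxygen on C2, a carbon with one hydrogen that is doubly bonded to C6. C6 also has one hydrogen and is joined to C4, a methylene carbon that holds Si8, the silicon of the silyl group, with its three hydrogens. The right side, `CO[C@H:2]([CH:6]=[CH2:4])[SiH3:8]`, is an isomer of it. Si8 passes from C4 to C2: Si8-C2 is the new bond and Si8-C4 is gone. C6-C2 drops to a single bond and C4-C6 rises to a double bond, with C4 as a methylene end. C2 now carries four different groups: a hydrogen, the methoxy group, the silyl group and the vinyl group made of C6 and C4. It is drawn as one defined stereocentre. One set of geometries, optimised at B3LYP-D3(BJ)/def2-SVP, serves both levels; each reaction energy is taken between the reactant and the product, each at its lowest located minimum; the energies are electronic, in the gas phase. This step's reaction energy reads 9.6 kcal/mol at B3LYP/def2-SVP and 8.7 kcal/mol at B3LYP-D3(BJ)/def2-SVP: the reaction energy shifts by -0.9 kcal/mol. For this class (227 counted steps), the shift has a median of -2.0 kcal/mol, eight of ten from -2.8 kcal/mol to -0.7 kcal/mol; this step is among those counted and lies inside that span. On a further step of the class, the reaction energy at B3LYP-D3(BJ)/def2-SVP is estimated as the one at B3LYP/def2-SVP less 2.0 kcal/mol, give or take 1.3 kcal/mol, that span's farthest reach from its median; the margin tells how well the one level can stand in for the other in this class, not how accurate either is. Applied to this step, the rule turns 9.6 kcal/mol into 7.6 kcal/mol (less 2.0 kcal/mol); the value computed at B3LYP-D3(BJ)/def2-SVP is 8.7 kcal/mol; the two values lie 1.1 kcal/mol apart, inside the margin.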